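In `FC(F)(F)[C@@H:6]1[CH:3]=[CH:9][C@H:2]1c1ccccc1>>FC(F)(F)/[CH:6]=[CH:3]/[CH:9]=[CH:2]/c1ccccc1`, the trifluoromethyl group sits on C6 and the phenyl group on C2. The reactant holds a four-membered ring. C6 and C2 are its two saturated carbons and are bonded to each other, while C3 and C9 share the double bond of the ring, with C3 bonded to C6 and C9 bonded to C2. The structure on the right of the arrow is an open chain that runs from the trifluoromethyl group through C6, C3, C9 and C2 to the phenyl group. Reading across the arrow, C6-C2 breaks, C6-C3 rises to a double bond, C9-C2 rises to a double bond, and C3-C9 drops to a single bond.

As drawn, from left to right, this step is an electrocyclic ring opening of a cyclobutene.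

How high is the barrier of this step? What number does it take in each kind of energy that can be quoted for one and the same saddle point? What happens to it when the geometries stay as they are and the level of theory changes? And where does the step end, measured against its start?

The setting, unless another is named: electronic energy, ωB97M-V/def2-TZVP//B3LYP-D3(BJ)/def2-SVP, the gas phase, with a barrier measured from the reactant at its lowest located minimum. The calculation gives a 32.5 kcal/mol barrier above the reactant at its lowest located minimum, in electronic energy at ωB97M-V/def2-TZVP//B3LYP-D3(BJ)/def2-SVP in the gas phase.

The bare electronic energy is the start of a series of kinds of energy. With the zero-point energy included, the step has a 30.8 kcal/mol barrier above the reactant at its lowest located minimum, in electronic energy with zero-point energy at ωB97M-V/def2-TZVP//B3LYP-D3(BJ)/def2-SVP in the gas phase. Enthalpy is the next kind, with a 30.8 kcal/mol barrier above the reactant at its lowest located minimum, in enthalpy at ωB97M-V/def2-TZVP//B3LYP-D3(BJ)/def2-SVP in the gas phase. Harmonic free energy brings a 30.2 kcal/mol barrier above the reactant at its lowest located minimum, in free energy (harmonic, 1 atm) at ωB97M-V/def2-TZVP//B3LYP-D3(BJ)/def2-SVP in the gas phase. Under the other standard state, the step has a 30.2 kcal/mol barrier above the reactant at its lowest located minimum, in free energy (harmonic, 1 M) at ωB97M-V/def2-TZVP//B3LYP-D3(BJ)/def2-SVP in the gas phase.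

The treatment of low modes after Grimme gives each vibration an entropy between that of a harmonic oscillator and that of a free rotor, and the softer the vibration, the closer to the rotor, while zero-point energy and enthalpy stay harmonic. This treatment yields a 30.5 kcal/mol barrier above the reactant at its lowest located minimum, in free energy (low modes after Grimme, 1 atm) at ωB97M-V/def2-TZVP//B3LYP-D3(BJ)/def2-SVP in the gas phase. Its counterpart under the other standard state is a 30.5 kcal/mol barrier above the reactant at its lowest located minimum, in free energy (low modes after Grimme, 1 M) at ωB97M-V/def2-TZVP//B3LYP-D3(BJ)/def2-SVP in the gas phase.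

What do other levels of theory give for the same structures? With the saddle point and the minima on both sides kept as optimised at B3LYP-D3(BJ)/def2-SVP, the barrier in electronic energy above the reactant at its lowest located minimum in the gas phase comes to 28.0 kcal/mol at B3LYP-D3(BJ)/def2-SVP, 27.6 kcal/mol at B3LYP-D3(BJ)/6-31G(d), 33.4 kcal/mol at M06-2X/6-31G(d), 29.6 kcal/mol at PBE0-D3(BJ)/def2-TZVP and 32.5 kcal/mol at ωB97M-V/def2-TZVP. Each of these values can also be set beside the level that produced the geometries. With the functional kept and the basis set changed, set against B3LYP-D3(BJ)/def2-SVP, B3LYP-D3(BJ)/6-31G(d)//B3LYP-D3(BJ)/def2-SVP moves the barrier, counted from the reactant at its lowest located minimum, by 0.4 kcal/mol: the two values count as about the same; both barriers are in electronic energy in the gas phase. With that basis set kept and a new functional in place, set against B3LYP-D3(BJ)/def2-SVP, M06-2X/6-31G(d)//B3LYP-D3(BJ)/def2-SVP raises the barrier, counted from the reactant at its lowest located minimum, by 5.4 kcal/mol; both barriers are in electronic energy in the gas phase. For the remaining level, which changes both functional and basis set, set against B3LYP-D3(BJ)/def2-SVP, PBE0-D3(BJ)/def2-TZVP//B3LYP-D3(BJ)/def2-SVP raises the barrier, counted from the reactant at its lowest located minimum, by 1.6 kcal/mol; both barriers are in electronic energy in the gas phase.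

The open chain lies at the far end of the path. The step has a reaction energy that comes to -11.7 kcal/mol between the minima at the two ends of the path, in electronic energy at B3LYP-D3(BJ)/def2-SVP in the gas phase. The path shows a reaction energy that comes to -6.6 kcal/mol between the minima at the two ends of the path, in electronic energy at ωB97M-V/def2-TZVP//B3LYP-D3(BJ)/def2-SVP in the gas phase.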